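`N#Cc1ccc(/[CH:9]=[CH:7]\[CH2:8][O:5][C:2]#[N:1])cc1>>N#Cc1ccc([C@@H:9]([N:1]=[C:2]=[O:5])[CH:7]=[CH2:8])cc1`

`CC(C)O/[CH:9]=[CH:7]\[CH2:8][O:5][C:2]#[N:1]>>CC(C)O[C@@H:9]([CH:7]=[CH2:8])[N:1]=[C:2]=[O:5]`

The two reactions drawn here belong to one class: read from left to right, each is a [3,3]-sigmatropic rearrangement of an allylic cyanate or thiocyanate to an isocyanate or isothiocyanate.

The single change between the two structures is the group on C9: a 4-cyanophenyl group in the 4-cyanophenyl member, an isopropoxy group in the isopropoxy member. Each reactant is an allylic cyanate. N1 is triple-bonded to C2, C2 is bonded to O5, and O5 is attached to the methylene carbon C8; C8 is bonded to C7, and C7 is double-bonded to C9. These six atoms make up the reacting chain of both members. In the rearrangement the new bond N1-C9 forms and O5-C8 breaks. C2-O5 rises to a double bond, N1-C2 drops to a double bond, C8-C7 rises to a double bond, and C7-C9 drops to a single bond. The changed group stands directly on a reacting atom, C9, which gains a bond to N1. In the isopropoxy member the oxygen atom of the group is bonded to C9; in the 4-cyanophenyl member a ring carbon is, and the cyano group stands in the para position of that ring, outside the reacting chain. Each product is an isocyanate: C2 sits between N1 and O5, and C9 carries N1, a hydrogen, the changed group and a vinyl group made of C7 and the terminal methylene C8.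

Two barriers that lie 1.0 kcal/mol or less apart count as too close to call; a barrier means, for both members, the height above the reactant at its lowest located minimum; electronic energy and the level B3LYP-D3(BJ)/def2-SVP hold for every barrier here; no structure is optimised anew in the solvent model: the geometries are the gas-phase ones. In the gas phase the barrier is 15.0 kcal/mol for the 4-cyanophenyl member and 9.3 kcal/mol for the isopropoxy member: the two lie 5.7 kcal/mol apart, and the isopropoxy member has the lower barrier. In a conductor-like polarizable continuum model of toluene one finds a barrier of 14.5 kcal/mol for the 4-cyanophenyl member and of 7.5 kcal/mol for the isopropoxy member; between the two lies a gap of 7.0 kcal/mol, the isopropoxy member being the lower. Between the gas phase and the conductor-like model of toluene the two barriers move by -0.5 kcal/mol (the 4-cyanophenyl member) and -1.8 kcal/mol (the isopropoxy member); taken as the isopropoxy member's barrier less the 4-cyanophenyl member's, the gap is -5.7 kcal/mol in the gas phase and -7.0 kcal/mol in the conductor-like model of toluene, a move of 1.3 kcal/mol. Taking the counted pairs of the class together, 206 pairs of 148 reactions, a barrier's move has a median size of 0.6 kcal/mol, a gap's move one of 0.4 kcal/mol, and eight of ten gaps move by no more than 1.1 kcal/mol; where the gap is called in the gas phase, in 141 pairs, the order holds in the conductor-like model of toluene in 137, turns in none and is too close to call in 4; this pair is among those counted. As for a further pair of this class, the gap in the gas phase carries over to the conductor-like model of toluene as it is, within 1.1 kcal/mol in eight cases of ten; a single barrier moves further, though by less than twice as much: 0.6 kcal/mol in the median against 0.4 kcal/mol; these numbers leave aside how near the continuum model comes to the truth. Here the gap moves by 1.3 kcal/mol and so lies beyond the 1.1 kcal/mol that eight of ten keep; the pair's order holds: the isopropoxy member has the lower barrier in the gas phase and in the conductor-like model of toluene.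

How often such an estimate holds was counted on some computed cases of the class; for further cases it may hold less often.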